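Bonds to keep track of in `C[S@@:9](=[N:8]C(=O)CC#N)[C:1](C)(C)[CH3:7]>>C[S:9][NH:8]C(=O)CC#N.C[C:1](C)=[CH2:7]`: H7-N8 forms, H7-C7 breaks and C1-S9 breaks. C7-C1 rises to a double bond, and S9-N8 drops to a single bond. The step drawn here, read from left to right, is a syn elimination of a sulfilimine over five centres, the nitrogen taking the beta hydrogen, giving an alkene and a sulfenamide.

On the left, S9 carries a methyl group, N8 and C1, the central carbon of a tert-butyl group. C7 is one of the three methyl carbons on C1, and H7 is one of the hydrogens on C7. N8 carries an acyl group whose carbonyl carbon is joined through a methylene to the cyano group. On the right, S9 keeps its methyl group and its link to N8, N8 now holds the former H7, and C1 and C7 make up the alkene with the two remaining methyl groups on C1.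

The structures leave the numbers open. How high is the barrier for this transfer of H7? What does each level of theory do to that barrier on the same saddle point? And where do the separated products lie relative to the reactant at each level?

The saddle point and the minima on both sides were optimised at B3LYP-D3(BJ)/def2-SVP; the other three levels are single points on those structures. The level is B3LYP-D3(BJ)/def2-SVP in the gas phase, the energies are given in electronic energy and a barrier is counted from the reactant at its lowest located minimum, unless something else is named.

Shifts come ahead of the barriers here, one level at a time, in the order of their names. Taking the first single point, from B3LYP-D3(BJ)/def2-SVP to B3LYP/6-31G(d)//B3LYP-D3(BJ)/def2-SVP the barrier, counted from the reactant at its lowest located minimum, rises by 3.1 kcal/mol; both barriers are in electronic energy in the gas phase. For the second single point, from B3LYP-D3(BJ)/def2-SVP to PBE0-D3(BJ)/def2-SVP//B3LYP-D3(BJ)/def2-SVP the barrier, counted from the reactant at its lowest located minimum, rises by 2.9 kcal/mol; both barriers are in electronic energy in the gas phase. And for the third, from B3LYP-D3(BJ)/def2-SVP to ωB97X-D/def2-TZVP//B3LYP-D3(BJ)/def2-SVP the barrier, counted from the reactant at its lowest located minimum, rises by 10.3 kcal/mol; both barriers are in electronic energy in the gas phase.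

Now the barriers themselves, the optimisation level in front and the others in the same order. For this saddle point, the barrier in electronic energy above the reactant at its lowest located minimum in the gas phase, always with the saddle point and the minima on both sides as optimised at B3LYP-D3(BJ)/def2-SVP, comes to 20.2 kcal/mol at B3LYP-D3(BJ)/def2-SVP, 23.3 kcal/mol at B3LYP/6-31G(d), 23.1 kcal/mol at PBE0-D3(BJ)/def2-SVP and 30.5 kcal/mol at ωB97X-D/def2-TZVP.

Last question: the two ends of the step, with the alkene and the sulfenamide as separate molecules on the right. Starting from the level of the optimisation, the calculation has a reaction energy that comes to -0.7 kcal/mol between the separate, relaxed molecules of the two sides, in electronic energy at B3LYP-D3(BJ)/def2-SVP in the gas phase. The first single point yields a reaction energy that comes to -7.0 kcal/mol between the separate, relaxed molecules of the two sides, in electronic energy at B3LYP/6-31G(d)//B3LYP-D3(BJ)/def2-SVP in the gas phase. From the second single point comes a reaction energy that comes to 3.6 kcal/mol between the separate, relaxed molecules of the two sides, in electronic energy at PBE0-D3(BJ)/def2-SVP//B3LYP-D3(BJ)/def2-SVP in the gas phase. The third single point closes the list with a reaction energy that comes to 1.9 kcal/mol between the separate, relaxed molecules of the two sides, in electronic energy at ωB97X-D/def2-TZVP//B3LYP-D3(BJ)/def2-SVP in the gas phase.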